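In `CCOC(=O)[C:8]#[N+:9][O-:7]` the ethyl ester group sits on C8, the carbon bonded to N9, and N9 in turn carries O7. N9 bears a formal positive charge and O7 a formal negative one. In `C1CC1[C:4]#[CH:5]` a cyclopropyl ring sits on C4, and C5 carries a hydrogen. The step as drawn is `CCOC(=O)[C:8]#[N+:9][O-:7].C1CC1[C:4]#[CH:5]>>CCOC(=O)[c:8]1[n:9][o:7][cH:5][c:4]1C1CC1`. The step drawn here, read from left to right, is a 1,3-dipolar cycloaddition of a nitrile oxide to an alkyne. Two bonds form, C8-C4 and O7-C5, and the product carries a five-membered ring of C8, N9, O7, C5 and C4, with the ester group on C8 and the cyclopropyl ring on C4.

The forecaster reasoned that bending a linear alkyne would cost energy. The forecaster expected the ester on the dipole to narrow the orbital gap, and it expected the cyclopropyl donation to help further. For the end of the path, the forecaster reasoned that two pi bonds would be traded for two sigma bonds. An aromatic ring should add its stabilisation on top of that exchange. The forecaster thought an alkyne would release more energy here than an alkene.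

The word barrier needs a convention before a number can stand behind it. Unless the sentence names something else, read every energy as electronic energy at ωB97M-V/def2-TZVP on geometries from B3LYP-D3(BJ)/def2-SVP in the gas phase and every barrier as measured from the separated molecules. The calculation arrives at a barrier of 14.9 kcal/mol above the separated molecules, in electronic energy at ωB97M-V/def2-TZVP//B3LYP-D3(BJ)/def2-SVP in the gas phase. The blind forecast of 12.0 kcal/mol for the barrier in electronic energy above the separated molecules at ωB97M-V/def2-TZVP//B3LYP-D3(BJ)/def2-SVP in the gas phase was 2.9 kcal/mol too low.

Counted another way, the same saddle point has a barrier of 20.1 kcal/mol above the complex of the two partners, in electronic energy at ωB97M-V/def2-TZVP//B3LYP-D3(BJ)/def2-SVP in the gas phase. The distance between the two zeros is also available at the level of the geometries. Counted from the complex of the two partners the barrier in electronic energy at B3LYP-D3(BJ)/def2-SVP in the gas phase is 6.7 kcal/mol higher than counted from the separated molecules. Keep basis-set superposition in mind: with a double-zeta basis, partners that sit close use each other's basis functions, so the complex and the saddle point both come out a few kcal/mol too low relative to the separated molecules.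

The next variable is the level of theory, with every geometry held as it stands. The comparison runs over five levels, and with the saddle point and the minima on both sides kept as optimised at B3LYP-D3(BJ)/def2-SVP, the barrier in electronic energy above the separated molecules in the gas phase comes to 10.3 kcal/mol at B3LYP-D3(BJ)/def2-SVP, 16.3 kcal/mol at M06-2X/6-311+G(d,p), 18.2 kcal/mol at M06-2X/def2-TZVP, 13.1 kcal/mol at PBE0-D3(BJ)/def2-TZVP and 14.9 kcal/mol at ωB97M-V/def2-TZVP. Each shift against the level of the geometries can also be stated singly. First, from B3LYP-D3(BJ)/def2-SVP to M06-2X/6-311+G(d,p)//B3LYP-D3(BJ)/def2-SVP the barrier, counted from the separated molecules, rises by 6.0 kcal/mol; both barriers are in electronic energy in the gas phase. Second, from B3LYP-D3(BJ)/def2-SVP to M06-2X/def2-TZVP//B3LYP-D3(BJ)/def2-SVP the barrier, counted from the separated molecules, rises by 7.9 kcal/mol; both barriers are in electronic energy in the gas phase. Third, from B3LYP-D3(BJ)/def2-SVP to PBE0-D3(BJ)/def2-TZVP//B3LYP-D3(BJ)/def2-SVP the barrier, counted from the separated molecules, rises by 2.8 kcal/mol; both barriers are in electronic energy in the gas phase.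

The continuum models of solvent come last, two for each of two solvents, all at the level of the geometries. Going from the gas phase to a conductor-like polarizable continuum model of acetonitrile at B3LYP-D3(BJ)/def2-SVP, in electronic energy, raises the barrier, counted from the separated molecules, by 2.6 kcal/mol, and going from the gas phase to the SMD (solvation model based on density) continuum model of acetonitrile at B3LYP-D3(BJ)/def2-SVP, in electronic energy, raises the barrier, counted from the separated molecules, by 3.0 kcal/mol. Going from the gas phase to a conductor-like polarizable continuum model of toluene at B3LYP-D3(BJ)/def2-SVP, in electronic energy, raises the barrier, counted from the separated molecules, by 1.5 kcal/mol, and going from the gas phase to the SMD (solvation model based on density) continuum model of toluene at B3LYP-D3(BJ)/def2-SVP, in electronic energy, raises the barrier, counted from the separated molecules, by 2.3 kcal/mol.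

The path then leads to the product. The path shows a reaction energy of -80.6 kcal/mol between the minima at the two ends of the path, in electronic energy at ωB97M-V/def2-TZVP//B3LYP-D3(BJ)/def2-SVP in the gas phase. The geometry's level gives a reaction energy of -75.4 kcal/mol between the minima at the two ends of the path, in electronic energy at B3LYP-D3(BJ)/def2-SVP in the gas phase. The whole step has a reaction energy of -85.8 kcal/mol between the separate, relaxed molecules of the two sides, in electronic energy at ωB97M-V/def2-TZVP//B3LYP-D3(BJ)/def2-SVP in the gas phase. The blind forecast of -70.0 kcal/mol for the reaction energy in electronic energy between the separate, relaxed molecules of the two sides at ωB97M-V/def2-TZVP//B3LYP-D3(BJ)/def2-SVP in the gas phase was 15.8 kcal/mol too high.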